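`CC(C)O/[CH:9]=[CH:8]/[CH2:2][CH2:5]/[CH:3]=[CH:1]/C`

At the transition state the reacting atoms form a ring of six atoms, C1, C3, C5, C2, C8 and C9, and the calculation finds that ring in a boat shape. The reaction as drawn is `CC(C)O/[CH:9]=[CH:8]/[CH2:2][CH2:5]/[CH:3]=[CH:1]/C>>CC(C)O[C@H:9]([C@H:1](C)[CH:3]=[CH2:5])[CH:8]=[CH2:2]`. Read the reactant along its open chain. An isopropyl group is joined through oxygen to C9, and C9 is double-bonded to C8. C8 is joined to the methylene carbon C2, C2 to the methylene carbon C5, and C5 to C3. C3 is double-bonded to C1, which carries a methyl group. Two methylene carbons stand between the two double bonds, and the oxygen on C9 makes one of them an enol ether. This is the layout of a Cope rearrangement.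

What has to happen to get from that chain to the product? The two outer ends of the diene join: C1-C9 forms. The bond between the two methylene carbons, C2-C5, breaks. C3-C5 rises to a double bond. C2-C8 rises to a double bond. C1-C3 drops to a single bond. C8-C9 drops to a single bond.

The product is `[CH2:5]=[CH:3][C@@H:1](C)[C@H:9]([CH:8]=[CH2:2])OC(C)C`, an isomer of the reactant. C9 carries the isopropoxy oxygen, C1 and a vinyl group made of C8 and C2. C1 carries its methyl group and a second vinyl group, made of C3 and C5. Both double bonds now stand at the ends of the carbon skeleton, and C9 and C1 are neighbouring stereocentres, each drawn with a defined configuration.

How high is the pass between these two structures?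

Energies are electronic, at B3LYP-D3(BJ)/def2-SVP; the barrier is counted from the minimum at the reactant end of the path; each number in a solvent rests on single points at the gas-phase geometries and is set against the gas phase; 0.5 kcal/mol or less counts as about the same. The calculation finds a barrier of 41.2 kcal/mol in the gas phase for this rearrangement. In acetonitrile the conductor-like model lowers the barrier by 0.1 kcal/mol and SMD raises it by 0.5 kcal/mol: both count as about the same as in the gas phase. In toluene the conductor-like model leaves the barrier unchanged to the tenth of a kcal/mol and SMD raises it by 0.9 kcal/mol: the first counts as about the same as in the gas phase. Between the two solvents in the conductor-like model the barrier differs by 0.1 kcal/mol, which counts as about the same. Charges are IAO charges. The labelled atoms are the chain carbons C9, which bears the oxygen, C8, C2, C5, C3 and C1, which bears the methyl group, and the bonds that change at them are C1-C9, which forms, C2-C5, which breaks, C3-C5 and C2-C8, which each rise to a double bond, and C1-C3 and C8-C9, which each drop to a single bond. At the transition state the labelled atoms bear about as much charge, signs aside, as at the reactant end of the path. Of every 100 steps computed alike whose labelled atoms bear about as much charge, signs aside, at the transition state, acetonitrile in the conductor-like model lowers the barrier in 48, leaves it about the same in 35 and raises it in 17: this step is one of the 35 with about the same barrier; in SMD acetonitrile leaves this step's barrier about the same. With the geometries unchanged, a better level, ωB97M-V/def2-TZVP, gives this step a gas-phase barrier of 48.9 kcal/mol.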